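`CC[C:4]#[N+:5][N-:3]C.Cl[C:9]#[CH:1]`

Notes to self on this cycloaddition. Bonds to make are C4-C1 and N3-C9, both new bonds between the two molecules. Nothing is broken outright as drawn. The whole step is `CC[C:4]#[N+:5][N-:3]C.Cl[C:9]#[CH:1]>>CC[c:4]1[n:5][n:3](C)[c:9](Cl)[cH:1]1`.

Reading the structures: `CC[C:4]#[N+:5][N-:3]C` carries an ethyl group on C4, a formal positive charge on N5 and a formal negative charge on N3, which also bears a methyl group. The other molecule, `Cl[C:9]#[CH:1]`, is an alkyne with chlorine on C9 and a hydrogen on C1. In the product `CC[c:4]1[n:5][n:3](C)[c:9](Cl)[cH:1]1` the chlorine-bearing C9 sits next to the methylated N3, and C1 sits next to C4, so a ring closes and the formal charges are gone. At the saddle point the reacting atoms C4, N5, N3, C9 and C1 form a ring of five atoms.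

The geometries of the saddle point and of the minima on both sides were all optimised at B3LYP-D3(BJ)/def2-SVP in the gas phase. Every other level here is a single point on those structures.

Questions I want answered for later. How high is the barrier at the geometry's own level? What does each other level give for the same step? Which way, and by how much, does each one differ from the starting value?

Convention before any number: energies are given in electronic energy at B3LYP-D3(BJ)/def2-SVP in the gas phase, unless something else is named, and a barrier is counted from the separated molecules.

Barriers, one after another in a single sweep: the barrier in electronic energy above the separated molecules in the gas phase, always with the saddle point and the minima on both sides as optimised at B3LYP-D3(BJ)/def2-SVP, comes to 3.8 kcal/mol at B3LYP-D3(BJ)/def2-SVP, 9.4 kcal/mol at B3LYP/def2-SVP, 6.1 kcal/mol at B3LYP-D3(BJ)/def2-TZVP, 6.9 kcal/mol at ωB97M-V/def2-TZVP, 7.4 kcal/mol at ωB97X-D/6-311+G(d,p) and 9.0 kcal/mol at ωB97X-D/def2-TZVP.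

Reaction energies next, for the closing of the ring. At the geometry's own level the calculation finds a reaction energy of -117.1 kcal/mol in electronic energy between the separate, relaxed molecules of the two sides at B3LYP-D3(BJ)/def2-SVP in the gas phase. The single point with the dispersion term left out has a reaction energy of -110.8 kcal/mol in electronic energy between the separate, relaxed molecules of the two sides at B3LYP/def2-SVP//B3LYP-D3(BJ)/def2-SVP in the gas phase. Then comes a reaction energy of -108.6 kcal/mol in electronic energy between the separate, relaxed molecules of the two sides at B3LYP-D3(BJ)/def2-TZVP//B3LYP-D3(BJ)/def2-SVP in the gas phase. Computed next is a reaction energy of -118.8 kcal/mol in electronic energy between the separate, relaxed molecules of the two sides at ωB97M-V/def2-TZVP//B3LYP-D3(BJ)/def2-SVP in the gas phase. The two remaining single points yield a reaction energy of -119.4 kcal/mol in electronic energy between the separate, relaxed molecules of the two sides at ωB97X-D/6-311+G(d,p)//B3LYP-D3(BJ)/def2-SVP in the gas phase and a reaction energy of -117.1 kcal/mol in electronic energy between the separate, relaxed molecules of the two sides at ωB97X-D/def2-TZVP//B3LYP-D3(BJ)/def2-SVP in the gas phase.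

Now the shifts against the geometry's own level, same order of levels. In electronic energy in the gas phase, the change from B3LYP-D3(BJ)/def2-SVP to B3LYP/def2-SVP//B3LYP-D3(BJ)/def2-SVP raises the barrier, counted from the separated molecules, by 5.6 kcal/mol. In electronic energy in the gas phase, the change from B3LYP-D3(BJ)/def2-SVP to B3LYP-D3(BJ)/def2-TZVP//B3LYP-D3(BJ)/def2-SVP raises the barrier, counted from the separated molecules, by 2.3 kcal/mol. In electronic energy in the gas phase, the change from B3LYP-D3(BJ)/def2-SVP to ωB97M-V/def2-TZVP//B3LYP-D3(BJ)/def2-SVP raises the barrier, counted from the separated molecules, by 3.1 kcal/mol. In electronic energy in the gas phase, the change from B3LYP-D3(BJ)/def2-SVP to ωB97X-D/6-311+G(d,p)//B3LYP-D3(BJ)/def2-SVP raises the barrier, counted from the separated molecules, by 3.6 kcal/mol. In electronic energy in the gas phase, the change from B3LYP-D3(BJ)/def2-SVP to ωB97X-D/def2-TZVP//B3LYP-D3(BJ)/def2-SVP raises the barrier, counted from the separated molecules, by 5.2 kcal/mol.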